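Could you walk me through `Clc1ccc([C:8]#[N+:5][S-:4])cc1.CS[C:1]#[C:9]C>>CS[c:1]1[s:4][n:5][c:8](-c2ccc(Cl)cc2)[c:9]1C`: how high is its barrier, and how far does that number differ from one level of theory to another?

Start with the bonds. Two new bonds have to be made: C8-C9, joining the carbon that bears the chlorophenyl ring to the alkyne carbon that bears the methyl group, and S4-C1, joining the terminal sulfur to the alkyne carbon that bears the methylthio group. C8-N5 and C9-C1 are drawn as triple bonds on the left, and on the right both stand as ring bonds of the product. Count round that drawn ring and you meet five atoms: C1, S4, N5, C8 and C9. As drawn, from left to right, this step is a 1,3-dipolar cycloaddition of a nitrile sulfide to an alkyne.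

The saddle point of this step and the minima on both sides were optimised at B3LYP-D3(BJ)/def2-SVP in the gas phase. Every other level here is a single point on those geometries, and each barrier belongs to its named level. That leaves three questions for us. How high is the saddle point above the two molecules? How far below them does the ring product lie? And how far do these numbers differ from level to level?

What follows is electronic energy at B3LYP-D3(BJ)/def2-SVP in the gas phase wherever nothing else is named, with each barrier counted from the separated molecules.

Take the height of the saddle point. The calculation finds a barrier in electronic energy above the separated molecules at B3LYP-D3(BJ)/def2-SVP in the gas phase that comes to 9.4 kcal/mol. Keep the structures and take the next single point, which brings a barrier in electronic energy above the separated molecules at PBE0-D3(BJ)/def2-SVP//B3LYP-D3(BJ)/def2-SVP in the gas phase that comes to 9.0 kcal/mol. The single point after that yields a barrier in electronic energy above the separated molecules at M06-2X/6-311+G(d,p)//B3LYP-D3(BJ)/def2-SVP in the gas phase that comes to 14.1 kcal/mol. The remaining one arrives at a barrier in electronic energy above the separated molecules at M06-2X/def2-TZVP//B3LYP-D3(BJ)/def2-SVP in the gas phase that comes to 15.5 kcal/mol.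

Now the far end of the path, where the ring stands complete. Across the whole step, the structures yield a -77.4 kcal/mol reaction energy in electronic energy between the separate, relaxed molecules of the two sides at B3LYP-D3(BJ)/def2-SVP in the gas phase. In the order used for the barriers, next comes a -87.5 kcal/mol reaction energy in electronic energy between the separate, relaxed molecules of the two sides at PBE0-D3(BJ)/def2-SVP//B3LYP-D3(BJ)/def2-SVP in the gas phase. Then we have a -77.3 kcal/mol reaction energy in electronic energy between the separate, relaxed molecules of the two sides at M06-2X/6-311+G(d,p)//B3LYP-D3(BJ)/def2-SVP in the gas phase. The remaining single point brings a -77.2 kcal/mol reaction energy in electronic energy between the separate, relaxed molecules of the two sides at M06-2X/def2-TZVP//B3LYP-D3(BJ)/def2-SVP in the gas phase.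

That leaves your second question, so return to the saddle point and take the levels once more in the same order, each against the level of the geometry.

Set against B3LYP-D3(BJ)/def2-SVP, PBE0-D3(BJ)/def2-SVP//B3LYP-D3(BJ)/def2-SVP moves the barrier, counted from the separated molecules, by 0.4 kcal/mol, which counts as about the same, both in electronic energy in the gas phase.

Set against B3LYP-D3(BJ)/def2-SVP, M06-2X/6-311+G(d,p)//B3LYP-D3(BJ)/def2-SVP raises the barrier, counted from the separated molecules, by 4.7 kcal/mol, both in electronic energy in the gas phase.

Set against B3LYP-D3(BJ)/def2-SVP, M06-2X/def2-TZVP//B3LYP-D3(BJ)/def2-SVP raises the barrier, counted from the separated molecules, by 6.1 kcal/mol, both in electronic energy in the gas phase.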